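Student: Which bonds are made and which are broken in `C1C[N+:9]([O-:6])=[CH:7]C1.C1CC[C:3](=[S:2])CC1>>C1CC[C:3]2(CC1)[O:6][N:9]1CCC[C@@H:7]1[S:2]2`?

Tutor: C7-S2 and O6-C3 are the two new bonds, and no atom leaves its partner. As drawn, from left to right, this step is a 1,3-dipolar cycloaddition of a nitrone to a thiocarbonyl group. S2-C3 and C7-N9 each drop to a single bond. The molecule on the left, `[O-:6][N+:9]1=[CH:7]CCC1`, is a cyclic nitrone: a five-membered ring of N9, C7 and three methylene carbons. N9 bears O6 and a formal positive charge, O6 bears a formal negative charge, and C7 bears one hydrogen. Its partner, `[S:2]=[C:3]1CCCCC1`, is cyclohexanethione, a six-membered carbon ring in which C3 carries S2 by a double bond. The product, `C1CC[C:3]2(CC1)[O:6][N:9]1CCC[C@@H:7]1[S:2]2`, has a new five-membered ring of C3, O6, N9, C7 and S2, and neither N9 nor O6 carries a formal charge there. C3 is a spiro centre, shared by this ring and the six-membered carbon ring, and it bears both O6 and S2. The new ring is fused to the nitrogen ring along the bond between N9 and C7. C7 carries S2, N9, a ring methylene carbon and its hydrogen, and the drawing gives it a single defined configuration.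

One set of geometries, optimised at B3LYP-D3(BJ)/def2-SVP, serves both levels; a reaction energy is the difference between the separate, relaxed molecules of the two sides; all energies are electronic energies in the gas phase. This step's reaction energy reads -26.6 kcal/mol at B3LYP-D3(BJ)/def2-SVP and -19.9 kcal/mol at B3LYP-D3(BJ)/def2-TZVP; that is a shift of +6.7 kcal/mol. Among the 40 steps counted for this class, shifts run from +4.3 kcal/mol to +7.0 kcal/mol in eight cases of ten, with a median of +5.3 kcal/mol; among those counted, this step lies inside that span. As to a further step of the class, the reaction energy at B3LYP-D3(BJ)/def2-TZVP is estimated as the one at B3LYP-D3(BJ)/def2-SVP plus 5.3 kcal/mol, give or take 1.7 kcal/mol (how far the span above reaches from its median); it is the shift's spread that the margin measures: how near either level comes to the true value is another matter. For this step the rule yields -26.6 kcal/mol plus 5.3 kcal/mol, that is -21.3 kcal/mol, where B3LYP-D3(BJ)/def2-TZVP gives -19.9 kcal/mol, 1.4 kcal/mol away, inside the margin. For steps of this kind the more reliable ωB97M-V/def2-TZVP puts the reaction energy about 10 kcal/mol lower than B3LYP-D3(BJ)/def2-TZVP does, which would make it about -30 kcal/mol for this step.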